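The bonds to make in `CCC[C:4]#[N+:6][S-:5].c1cc([C:9]#[CH:2])ccn1>>CCC[c:4]1[n:6][s:5][c:9](-c2ccncc2)[cH:2]1` are C4-C2 and S5-C9, and no bond has to break outright. Take the left side the way you sort reagents on a shelf. One partner is a nitrile sulfide: a propyl chain on C4, a triple bond from C4 to N6, and S5 on the far side of N6, with a formal plus charge on N6 and a formal minus charge on S5. The other partner is a terminal alkyne on a pyridine ring. C9 is the alkyne carbon that carries the ring, joined at the ring carbon opposite the pyridine nitrogen, and C2 is the end carbon with its one hydrogen.

Now count the atoms of the new ring. The chain C4, N6, S5 brings three, and the alkyne brings two. The new bond C4-C2 ties the propyl-bearing carbon to the end of the alkyne. The new bond S5-C9 ties sulfur to the carbon that carries the pyridine. That closes a five-membered ring, an isothiazole, running C4, N6, S5, C9, C2 and back to C4. The propyl chain stays on C4, the pyridine stays on C9, and the hydrogen stays on C2, which stands between those two carbons. Nothing leaves: every atom of both reactants is in the product. The product as drawn carries no formal charges, and neither of the two triple bonds survives, since C4-N6 and C2-C9 are now bonds of the ring. The pyridine ring comes through untouched as drawn.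

Energies are electronic, at B3LYP-D3(BJ)/def2-SVP; the barrier is counted from the complex of the two partners; each number in a solvent rests on single points at the gas-phase geometries and is set against the gas phase; 0.5 kcal/mol or less counts as about the same. For this ring closure the calculation finds a barrier of 12.4 kcal/mol in the gas phase. The conductor-like model raises the barrier by 1.7 kcal/mol in acetonitrile and raises it by 0.8 kcal/mol in toluene. SMD raises the barrier by 1.2 kcal/mol in acetonitrile and raises it by 0.4 kcal/mol in toluene: the second counts as about the same as in the gas phase. Which of the two continuum models is used, the conductor-like one or SMD, moves the barrier by no more than 0.5 kcal/mol for either solvent. Charges are IAO charges. The labelled atoms are C4, N6 and S5 of the nitrile sulfide and C2 and C9 of the alkyne; at them C4-C2 and S5-C9 form, while C4-N6 and C2-C9 give up their triple bonds. Signs aside, the labelled atoms bear about as much charge at the transition state as at the reactant end of the path. Of every 100 steps computed alike whose labelled atoms bear about as much charge, signs aside, at the transition state, acetonitrile in the conductor-like model lowers the barrier in 46, leaves it about the same in 36 and raises it in 18: this step is one of the 18 with the higher barrier; in SMD acetonitrile raises this step's barrier.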